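`Fc1ccccc1/[CH:2]=[CH:1]/[CH2:8][N:9]=[N+:7]=[N-:4]`

Bonds to make and break: N4-C2 and N9-C8, in `Fc1ccccc1/[CH:2]=[CH:1]/[CH2:8][N:9]=[N+:7]=[N-:4]>>Fc1ccccc1[C@H:2]([N:4]=[N+:7]=[N-:9])[CH:1]=[CH2:8]`. As drawn, from left to right, this step is a [3,3]-sigmatropic shift of an allylic azide (Winstein rearrangement). N4-C2 forms and N9-C8 breaks. In the reactant the azide chain runs N9, N7, N4, with N9 bonded to the methylene carbon C8 and N4 as the free terminal nitrogen carrying the formal minus charge. C8 is joined to C1, and C1 is double-bonded to C2, drawn trans, with C8 and the aryl group on opposite sides. C2 carries one hydrogen and a fluorophenyl group, its fluorine on the ring carbon next to the one bonded to C2. In the product N4 is the nitrogen bonded to C2, and N9 is the free terminal nitrogen with the formal minus charge. C1-C2 drops to a single bond and C8-C1 rises to a double bond, which leaves C8 as the terminal methylene of a vinyl group on C2. C2 now bears four different groups: hydrogen, the aryl group, N4 and C1. It is a stereocentre, drawn as a single enantiomer, and the reactant has none. Every structure stays as optimised in the gas phase; a solvent model changes the energy alone; all barriers rest on electronic energies from B3LYP-D3(BJ)/def2-SVP; each barrier stands above the reactant at its lowest located minimum. For this step the calculation gives a barrier of 25.3 kcal/mol in the gas phase and of 24.2 kcal/mol in a conductor-like polarizable continuum model of toluene; the shift with the change of medium is -1.1 kcal/mol. Among the steps counted for the class, 140 in all, the barrier shifts by a median of -0.9 kcal/mol, in eight of ten steps by -1.4 kcal/mol to -0.4 kcal/mol; this step, itself counted, lies within that span. Turning to a further step of this class, to get the barrier in the conductor-like model of toluene, take 0.9 kcal/mol off the one in the gas phase; the margin that goes with the estimate is 0.5 kcal/mol, the span's greatest distance from the median; the margin is on the shift alone, not on how true the continuum model is; more than half of the median shift is margin here (0.5 kcal/mol of 0.9 kcal/mol): the direction carries to a further step, the size much less so. This step's barrier by the rule is 25.3 kcal/mol less 0.9 kcal/mol, which is 24.4 kcal/mol, beside 24.2 kcal/mol computed in the conductor-like model of toluene; the two lie 0.2 kcal/mol apart, inside the margin; with nothing taken off the gap would be 1.1 kcal/mol.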